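At the reactant end of the path there are two separate molecules. The first, `N#Cc1cccc([C:9]#[N+:7][O-:8])c1`, carries a linear chain of three atoms on its benzene ring: the carbon C9, the positively charged nitrogen N7 and the negatively charged oxygen O8. A cyano group stands elsewhere on the same ring and takes no part in what comes next. The second molecule, `COC(=O)[C:3]#[C:2]C(F)(F)F`, is an alkyne whose triple bond joins C2 and C3. C2 bears the trifluoromethyl group and C3 bears the methyl ester group.

The product `COC(=O)[c:3]1[o:8][n:7][c:9](-c2cccc(C#N)c2)[c:2]1C(F)(F)F` shows what has to happen. C9 is now attached to C2, and O8 is attached to C3, so the three atoms of the first partner and the two alkyne carbons close a ring of five atoms. Two bonds form: C9-C2 is a new bond, and O8-C3 is a new bond. No bond of the reactants is given up entirely. The carbon with the trifluoromethyl group ends up next to the carbon that holds the aryl ring, and the carbon with the ester group ends up next to the ring oxygen.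

Three questions are open. Where on the path does the transition state lie? How long are the two new bonds there, and how much bonding do they carry? How high is the climb?

Two conventions come in at this point. For every energy that appears below, the level is B3LYP-D3(BJ)/def2-SVP in the gas phase and the energies are given in electronic energy, unless something else is named; a barrier is counted from the complex of the two partners. For the measure of bonding, bond orders are Wiberg bond orders in the IAO basis.

The place to look is the top of the energy profile, where the five reacting atoms form a ring and the contacts to inspect are C9-C2 and O8-C3. In the calculation, 28% into the stretch of the path in which the bonds change, the electronic energy at B3LYP-D3(BJ)/def2-SVP in the gas phase stands at 13.8 kcal/mol above the complex of the two partners; C9-C2 is 2.22 Å long (bond order 0.26), O8-C3 is 2.29 Å long (0.20). As for the position of this saddle point, judged by how far the bond changes have come, the transition state is early.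

The height of the climb is then fixed. The path's own value is a barrier of 13.8 kcal/mol in electronic energy above the complex of the two partners at B3LYP-D3(BJ)/def2-SVP in the gas phase. A second energy evaluation on the same geometries yields a barrier of 15.4 kcal/mol in electronic energy above the complex of the two partners at ωB97M-V/def2-TZVP//B3LYP-D3(BJ)/def2-SVP in the gas phase.

Whether the path pauses anywhere beyond the saddle point is the next thing to settle, and the computed profile shows that the path runs in one stage.

What remains is the far end of the path, where the ring of the product is closed and the same two distances can be inspected once again. At that end, 100% into the stretch of the path in which the bonds change, the electronic energy at B3LYP-D3(BJ)/def2-SVP in the gas phase stands at 52.7 kcal/mol below the complex of the two partners; C9-C2 is 1.50 Å long (bond order 1.16), O8-C3 is 1.41 Å long (1.10).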